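A: Every bond stays in place across the step, and start and end are drawn alike, both in `Cc1c[c:1]([NH:2][C:3](c2c([OH:6])nn3ccccc23)=[O:7])[c:5](C)cc1Sc1ccncc1`, compound P, and in `COc1ccc(Oc2cc[c:8]([N:11]([CH2:12]c3ccccc3)[C:13]([CH2:9]Cl)=[O:10])cc2)cc1`, compound Q.

B: Each shows a turn about the carbon-nitrogen bond in an N-aryl amide.

A: At both axes a carbonyl carbon is bonded to a nitrogen, and that nitrogen also carries a benzene ring, through C1 in compound P and through C8 in compound Q.

B: The other neighbours differ, though. In compound P, N2 carries the hydrogen H2, and C3 is bonded to a fused ring system whose adjacent carbon bears the hydroxyl oxygen O6. On the benzene ring, C5, beside C1, carries a methyl group. In compound Q, N11 carries the benzyl carbon C12, and C13 is bonded to the chloromethyl carbon C9.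

A: The neural network potential OrbMol v2 gave structures and energies.

B: Take compound P first, with its carbonyl oxygen O7.

A: The side of O7 of compound P is held by C1 in the starting form and by H2 in the final form. C3-N2 of compound P moves from 1.37 Å through 1.44 Å at the top of the barrier to 1.38 Å. The torsion O7-C3-N2-H2 of compound P moves from about 180° through 105° at the top of the barrier to about 10°. In the starting form the total of the bond angles around N2 of compound P is 360°, at the top of the barrier about 350°, in the final form 357°.

B: What becomes of the hydroxyl oxygen on the ring beside C3?

A: At the top of the barrier the contact H2···O6 of compound P comes to 2.8 Å; it is 2.1 Å in the starting form and 4.0 Å in the final form.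

B: And the benzene ring on N2?

A: The group joined through C1-N2 of compound P turns as well. At the top of the barrier the twist about C1-N2 (zero when flat) of compound P comes to about 25°; it is about 15° in the starting form and about 35° in the final form. At the top of the barrier both groups on N2 of compound P lean away from O7, one on each face of the carbonyl plane.

B: Compound Q next, with its carbonyl oxygen O10 and its chloromethyl group.

A: The side of O10 of compound Q is held by C12 in the starting form and by C8 in the final form. C13-N11 of compound Q goes from 1.36 Å in the starting form to 1.43 Å at the top of the barrier and to 1.36 Å in the final form. C13-C9 of compound Q turns as well on the way.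

B: The potential was built to copy ωB97M-V in def2-TZVPD.

A: Now the energies.

B: Energies are gas-phase electronic energy, measured from the starting form.

A: Compound P makes a climb of 14.3 kcal/mol to the saddle point for compound P, and compound Q meets a barrier of 20.4 kcal/mol for compound Q.

B: One starting conformer of each molecule was followed.

A: What do the final forms cost?

B: Counted from the start, the final form of compound P is 5.5 kcal/mol higher, with 8.8 kcal/mol for the reverse step of compound P. The second minimum of compound Q sits 4.4 kcal/mol above the first.

A: Each molecule has one computed saddle point here, and more may exist.

B: Which of the two climbs is the lower?

A: Compound P passes over a barrier 6.1 kcal/mol lower than that of compound Q.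

B: Look at the far ends of the drawings too: compound P has a sulfur bridge to a pyridine ring, and compound Q has an oxygen bridge to a methoxy-bearing benzene ring.

A: These molecules differ in more than the groups next to the axis.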